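Look at the drawn structures: `Cc1cc(O)c(=O)c(O)c2c1C[C@@H]([C@](C)(CSCc1ccccc1)[OH:7])CC2.Cn1cc[n+:8]([C:2](C)=O)c1.CC(=O)[O-:9]>>Cc1cc(O)c(=O)c(O)c2c1C[C@@H]([C@](C)(CSCc1ccccc1)[O:7][C:2](C)=O)CC2.CC(=O)[OH:9].Cn1cc[n:8]c1`. On the left stand three species. The substrate carries a tertiary alcohol, O7-H7, on a carbon that also bears a methyl group, a benzylthiomethyl arm and a ring carbon. The acetyl methylimidazolium has its positive charge drawn at N8, and the acetate has its negative charge at O9. In kind, the step is an acyl transfer from an acyl imidazolium ion to an alcohol, with a carboxylate taking the proton. On the right, O7-C2 and H7-O9 have formed, and C2-N8 and O7-H7 are broken.

What would you forecast from the drawings alone? The forecaster was given the structures, the bonds that change, the method and the questions, but no number. The forecaster expected the reactants to lie as a tightly bound ion pair in the gas phase. It reasoned that this pairing would stabilise them. The forecaster thought the acyl imidazolium a very strong acylating agent with an easily departing leaving group. It reasoned that this would keep the intrinsic barrier down. The charges should neutralise and should not separate, and the forecaster thought that would help. The groups around the carbinol carbon should hamper the approach to C2. The acetate would have to sit where it could take the proton while O7 reached the carbonyl carbon. The forecaster judged the barrier from these points.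

And the lengths? The forecaster reasoned that a neutral alcohol would be a poor nucleophile until it had largely given up its proton. The acetate should be a strong base in the gas phase, and the forecaster thought this would favour the transfer. So O7-H7 should be clearly stretched at the transition state, with the proton nearer O7 or roughly shared. O7-C2 should be longer than a normal single bond but substantial, because the carbonyl carbon would have to pyramidalise.

Now to the calculation. The origin of both energies and geometries is the neural network potential OrbMol v2. The potential approximates ωB97M-V with def2-TZVPD. A small network taught on like steps at the potential's target DFT level adjusted the electronic energies and left the geometries unchanged. Gas-phase electronic energy is meant, counted from the minimum at the start of the path; at the reactant end the molecules form a single complex.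

How high is the step? The calculation arrives at an activation barrier of 10.1 kcal/mol. The blind forecast of 14.0 kcal/mol for the barrier came out 3.9 kcal/mol too high. Next comes a reaction energy of -16.4 kcal/mol between the minima at either end, where the products remain together as one complex. The barrier is counted from one arrangement and conformer of the partners, and a lower one is not ruled out.

What does the transition state look like? Take the bond to the carbonyl carbon. The computed structure shows an O7-C2 length of 1.95 Å at the saddle point, and the forecast of 1.72 Å for O7-C2 proved 0.23 Å too short. For scale, the calculation also has an O7-C2 separation of 1.36 Å at the product end of the path. Bond orders are Wiberg's, by GFN2-xTB. On that count, you find a bond order of 0.33 for O7-C2 at the saddle.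

And the bond to the leaving nitrogen? Here you see C2-N8 measuring 1.45 Å at the reactant end of the path beside C2-N8 of length 1.52 Å at the saddle. The same structure has a bond order of 0.82 for C2-N8.

Where is the proton? At the acetate oxygen you find an H7-O9 separation of 1.18 Å at the saddle and a bond order of 0.47 for H7-O9. You can set that beside an H7-O9 separation of 0.98 Å at the product end of the path. On the alcohol side there is a bond order of 0.35 for O7-H7 in the transition structure. The length to compare is O7-H7 measuring 0.99 Å at the path's reactant end. Beside it stands O7-H7 measuring 1.24 Å in the transition state, and the guess of 1.18 Å for O7-H7 was 0.06 Å too short. The electronic energies contain no zero-point energy, and a hydrogen moves in this step. The path ends with the imidazole off the carbon, and a shallow adduct in between cannot be ruled out at the reference level.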